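`C[Si](C)(C)C[C:5](=[O:2])/[CH:1]=[CH:3]\[O:6][SiH3:8]`

O2-Si8 has to form and O6-Si8 has to break in this reaction: `C[Si](C)(C)C[C:5](=[O:2])/[CH:1]=[CH:3]\[O:6][SiH3:8]>>C[Si](C)(C)C/[C:5]([O:2][SiH3:8])=[CH:1]/[CH:3]=[O:6]`. As drawn, from left to right, this step is a 1,5-shift of a silyl group between the two oxygens of a silyl enol ether of a 1,3-dicarbonyl compound. The reactant is a ketone at C5, with O2 as its carbonyl oxygen. C5 is bonded to C1 and, on its other side, to a methylene carbon that carries a trimethylsilyl group. C1 and C3 each bear one hydrogen and are joined by the double bond of the reactant, with C5 and O6 drawn cis across it. O6 stands on C3 and holds Si8, a silicon with three hydrogens. In the product, C3 is an aldehyde carbon with O6 as its carbonyl oxygen, and O2 and C3 are drawn cis across C5-C1. Between the two oxygens, C5-C1 rises to a double bond, C3-O6 rises to a double bond, O2-C5 drops to a single bond and C1-C3 drops to a single bond. No structure was relaxed in a solvent model: each such model acts on the gas-phase geometries as they are; the barriers told here are electronic energies, all at B3LYP-D3(BJ)/def2-SVP; every barrier is taken from the reactant at its lowest located minimum. This step's barrier stands at 2.8 kcal/mol in a conductor-like polarizable continuum model of acetonitrile and at 2.6 kcal/mol in the SMD (solvation model based on density) continuum model of acetonitrile: a change of -0.2 kcal/mol. With 171 steps of this class counted, a median shift of -0.2 kcal/mol is found, and a span of -0.3 kcal/mol to -0.2 kcal/mol for eight of ten; this step is one of the counted; it lies at the upper edge of that span. With a further step of the class in view, the barrier in the SMD model of acetonitrile is estimated as the one in the conductor-like model of acetonitrile less 0.2 kcal/mol; the margin that goes with the estimate is 0.1 kcal/mol (so far does the span reach from its median); that margin is on the change of model alone. For the step at hand, 2.8 kcal/mol less 0.2 kcal/mol gives 2.6 kcal/mol, the very value computed in the SMD model of acetonitrile, to the tenth; the barrier in the conductor-like model of acetonitrile, left as it is, lies 0.2 kcal/mol from the value computed in the SMD model of acetonitrile.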